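What did the forecaster have in hand? It had the drawn structures, the list of bonds that change, and the question to be answered. It had no energy, no length and no bond order from any calculation.

The structures themselves are quickly read. Taken as drawn, partner A is `[CH2:6]=[N:2]C`, which bears N2 and C6, and partner B is `N[CH:7]=[O:8]`, which bears C7 and O8. N2 carries a methyl group and is doubly bonded to the methylene carbon C6. C7 carries an amino group and one hydrogen and is doubly bonded to O8. The whole step is `C[N:2]=[CH2:6].N[CH:7]=[O:8]>>C[N:2]1[O:8][CH:7](N)[CH2:6]1`. The product `C[N:2]1[CH2:6][CH:7](N)[O:8]1` is a ring of four atoms. C6-C7 forms and N2-O8 forms. C6-N2 drops to a single bond, and C7-O8 drops to a single bond as well. No bond is broken outright.

How high did the forecaster set the barrier? The forecaster reasoned that a thermal closure of two double bonds face to face is disfavoured by the orbitals, so the barrier should be steep. It reasoned that the delocalisation within the amide should make its carbonyl group a poor partner for joining carbon to carbon. The small ring of the product was expected to add further to the cost.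

What did it think about the two new bonds? The forecaster pictured the carbon-carbon bond as the more developed of the two at the saddle point. The bond between nitrogen and oxygen should, in the forecaster's view, stay the longer one, since it was thought to be the weaker bond and to join two electronegative atoms.

Where on the path did it put the saddle point? The forecaster argued that a costly product reached over a steep barrier should give a transition state that looks like the product, and it concluded that the transition state would be late.

Now to the geometry of the optimised saddle point, where the reacting atoms form a ring of four. The carbon-carbon contact appears as C6-C7 measuring 1.76 Å at the transition state, and the same bond ends as C6-C7 measuring 1.53 Å at the product end of the path. On this distance, the blind forecast of 1.92 Å for C6-C7 at the transition state came out 0.16 Å too long.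

The other closing contact is found as N2-O8 measuring 2.05 Å, and the finished ring has N2-O8 measuring 1.48 Å at the product end of the path. The blind forecast of 2.00 Å for N2-O8 at the transition state came out 0.05 Å too short, which counts as a hit.

What kind of motion carries the system over the top? The saddle point has a single imaginary frequency of 979i cm-1. Within that motion, of the stretching of the two forming bonds in the imaginary mode, C6-C7 makes up 66%.

How is the bonding counted? A word on the measures used: the bond orders are of Wiberg's kind, in the IAO basis and the charges are IAO charges, at B3LYP-D3(BJ)/def2-SVP. By these measures the calculation finds C6-C7 with a bond order of 0.63 at the transition state and N2-O8 with a bond order of 0.45. The two former double bonds stand as C6-N2 with a bond order of 1.22 and C7-O8 with a bond order of 1.17.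

How far along is each new bond on its own scale? For the carbon-carbon bond, C6-C7 has covered 64% of the way to its product bond order. For the other, N2-O8 has covered 48% of the way to its product bond order. Averaged, the two forming bonds have made 56% of their change in bond order on average, and the structure has a synchronicity of 0.86 at the transition state. As to the course of the changes, along the path the bonds change in one stage. Regarding the place of the saddle point on the path, the blind forecast that the transition state would be late does not hold: this is a central transition state.

Does charge pass between the two molecules? In the computed structure partner A has given up 0.09 e of charge at the transition state.

What does the climb cost? The convention comes in here: what follows is electronic energy at M06-2X/def2-TZVP on geometries from B3LYP-D3(BJ)/def2-SVP in the gas phase wherever nothing else is named, with each barrier counted from the complex of the two partners. A breakdown is available from the separated molecules: the 21.3 kcal/mol of electronic energy to distort partner A, the 33.3 kcal/mol of electronic energy to distort partner B and the electronic interaction energy of 22.1 kcal/mol between them add up to the barrier of 76.7 kcal/mol in electronic energy above the separated molecules at B3LYP-D3(BJ)/def2-SVP in the gas phase. Between the two ends of the path the calculation gives a reaction energy in electronic energy between the minima at the two ends of the path at M06-2X/def2-TZVP//B3LYP-D3(BJ)/def2-SVP in the gas phase that comes to 42.0 kcal/mol. From the complex, the saddle point presents an 88.0 kcal/mol barrier in electronic energy above the complex of the two partners at M06-2X/def2-TZVP//B3LYP-D3(BJ)/def2-SVP in the gas phase. For this height, the blind forecast of 48.0 kcal/mol for the barrier in electronic energy above the complex of the two partners at M06-2X/def2-TZVP//B3LYP-D3(BJ)/def2-SVP in the gas phase came out 40.0 kcal/mol too low.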